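In `COC(OC)[SiH2:1][CH2:6]/[CH:9]=[CH:2]/C`, Si1 carries two hydrogens and a dimethoxymethyl group and is bonded to the methylene carbon C6. C6 is joined to C9, C9 is double-bonded to C2, and C2 bears a methyl group. The step as drawn is `COC(OC)[SiH2:1][CH2:6]/[CH:9]=[CH:2]/C>>COC(OC)[SiH2:1][C@@H:2](C)[CH:9]=[CH2:6]`. As drawn, from left to right, this step is a 1,3-silyl shift of an allylsilane. Comparing the two sides, Si1-C2 forms and Si1-C6 breaks, while C9-C2 drops to a single bond and C6-C9 rises to a double bond. The silicon atom thus ends on the carbon that bears the methyl group. Does the path pass through an intermediate, what does the saddle point look like, and how high is the climb?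

In the calculation, the path has a single stage. The silicon-carbon bonds at the two ends are defined by an Si1-C6 distance of 1.90 Å at the reactant end of the path and an Si1-C2 distance of 1.91 Å at the product end of the path. Between these ends lies a saddle point with a single imaginary frequency of 433i cm-1. Its optimised geometry has Si1-C2 at 2.31 Å and Si1-C6 at 2.31 Å at the transition state.

Which of the two silicon-carbon bonds has changed more at this point? The bond orders are of Wiberg's kind, in the IAO basis and the charges are IAO charges, at B3LYP-D3(BJ)/def2-SVP. The calculation finds Si1-C2 with a bond order of 0.27 at the transition state and Si1-C6 with a bond order of 0.26. The carbon chain carries C6-C9 with a bond order of 1.28 and C9-C2 with a bond order of 1.29. Si1-C2 has covered 29% of the way to its product bond order, and Si1-C6 has covered 74% of the way to its product bond order. Si1-C6 is further along than Si1-C2 at the transition state. The two forming and breaking bonds have made 51% of their change in bond order on average at the transition state, and the saddle point is central.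

What happens to the charges on the three atoms involved in the exchange? Silicon has 0.76 e on Si1 at the reactant end of the path and 0.86 e on Si1 at the transition state. The departure carbon has -0.51 e on C6 at the reactant end of the path and -0.47 e on C6 at the transition state. The receiving carbon has -0.14 e on C2 at the reactant end of the path and -0.27 e on C2 at the transition state.

How high is the climb to this structure? What follows is free energy (harmonic, 1 M) at ωB97X-D/def2-SVP on geometries from B3LYP-D3(BJ)/def2-SVP in the gas phase wherever nothing else is named, with each barrier counted from the minimum at the reactant end of the path. The step requires a barrier of 53.9 kcal/mol in free energy (harmonic, 1 M) above the minimum at the reactant end of the path at ωB97X-D/def2-SVP//B3LYP-D3(BJ)/def2-SVP in the gas phase. Where does the step end? The computed profile closes with a 5.6 kcal/mol reaction energy in free energy (harmonic, 1 M) between the minima at the two ends of the path at ωB97X-D/def2-SVP//B3LYP-D3(BJ)/def2-SVP in the gas phase.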